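`CCC[CH2:4][OH:9].C[C@H](C(F)F)[CH:3]=[O:8]>>CCC[CH:4]=[O:9].C[C@H](C(F)F)[CH2:3][OH:8]`

`CCC[CH2:4][OH:9].C[C@H](F)[CH:3]=[O:8]>>CCC[CH:4]=[O:9].C[C@H](F)[CH2:3][OH:8]`

One class holds both reactions shown: taken from left to right as drawn, either one is an uncatalysed transfer of two hydrogens from an alcohol to a carbonyl group.

The difluoromethyl member and the fluoro member share a partner: butanol stands on the left-hand side, with C4 bearing O9 and H4 and with O9 bearing H9, and butanal stands on the right-hand side, with C4 and O9 as its carbonyl group. The other partner on the left-hand side is an aldehyde whose carbonyl group is C3 and O8; on the right-hand side it is a primary alcohol in which C3 carries the former H4 and O8 carries the former H9. The right-hand side has two bonds that the left-hand side has not: H4-C3 and H9-O8 form. Two bonds are gone: H4-C4 and O9-H9 break. C4-O9 rises to a double bond, and C3-O8 drops to a single bond. The one group that is changed is the substituent on the carbon next to C3: the difluoromethyl group in the difluoromethyl member, the fluoro group in the fluoro member. In the difluoromethyl member, the two fluorine atoms stand on the group's own carbon, which is bonded to that neighbour of C3; in the fluoro member, the fluorine atom is bonded to that neighbour directly. On each side the group sits next to C3, on no atom whose bonds change: in the aldehyde on the left-hand side, in the alcohol on the right-hand side. C4 and O9 lie in the other molecule.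

Lower means more negative or less positive, and a lower member is named only where the two differ by more than 1.0 kcal/mol; neither the kind of energy nor the medium changes: each number is an electronic reaction energy in the gas phase; right-hand side less left-hand side, taken between the separate, relaxed molecules of the two sides: that is either member's reaction energy; at neither level is a structure relaxed again: reactants and products stand as optimised at B3LYP-D3(BJ)/def2-SVP. At M06-2X/def2-TZVP, -3.5 kcal/mol is computed as the reaction energy of the difluoromethyl member, -5.4 kcal/mol as that of the fluoro member: a difference of 1.9 kcal/mol, and the fluoro member lies lower. The reaction energies at ωB97M-V/def2-TZVP are -3.4 kcal/mol (the difluoromethyl member) and -5.2 kcal/mol (the fluoro member); the difference comes to 1.8 kcal/mol, and the lower value belongs to the fluoro member. The difference, the fluoro member's reaction energy less the difluoromethyl member's, is itself a reaction energy: that of a formal exchange, the fluoro member's reaction run forwards and the difluoromethyl member's run backwards. The shifts from M06-2X/def2-TZVP to ωB97M-V/def2-TZVP are +0.1 kcal/mol (the difluoromethyl member) and +0.2 kcal/mol (the fluoro member); the difference reads -1.9 kcal/mol at M06-2X/def2-TZVP and -1.8 kcal/mol at ωB97M-V/def2-TZVP and so changes by 0.1 kcal/mol. In this class, where 249 pairs of 225 reactions are counted, one reaction energy shifts by 0.2 kcal/mol and a pair's difference by 0.2 kcal/mol (median sizes); in eight pairs out of ten the difference changes by 0.4 kcal/mol at most; ranking is possible at M06-2X/def2-TZVP for 154 pairs: at ωB97M-V/def2-TZVP the ranking comes out the same in 150, opposite in none, too close to call in 4; this pair is part of that count. Given a further pair from this class, take the difference as it stands at M06-2X/def2-TZVP and use that value at ωB97M-V/def2-TZVP: eight pairs out of ten stay within 0.4 kcal/mol; the lower member stays the lower in 150 of 154 pairs that can be ranked; in this class one reaction energy alone shifts no more than a difference changes: 0.2 kcal/mol against 0.2 kcal/mol in the median; the accuracy of either level is not what these counts test. In this pair the difference changes by 0.1 kcal/mol, within the rule's 0.4 kcal/mol; at M06-2X/def2-TZVP as at ωB97M-V/def2-TZVP, the lower reaction energy belongs to the fluoro member.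

How often such an estimate holds was counted on some computed cases of the class; for further cases it may hold less often.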